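A: The step as drawn: `O(c1c(ccc([c:2]1)-c1nnc(o1)-c1cc2c(cc([N+]([O-])=O)cc2)o1)OC)C[CH:4]=[CH2:8]>>C1Oc2[c:2](c(ccc2OC)-c2oc(-c3cc4ccc([N+]([O-])=O)cc4o3)nn2)[C@H:4]1[CH2:8]`. C2 is the ring carbon with the open valence. One neighbour of C2 bears the oxadiazole ring. The other neighbour bears the ether oxygen of the allyl group, and a methoxy group sits on the next ring carbon. From that ether oxygen the chain runs through a methylene group to C4 and on to C8.

B: Which bonds change between the two sides?

A: C4-C2 forms, and C8-C4 turns into a single bond. The change drawn is an attack of an aryl radical on an allyl group that closes a five-membered ring.

B: Which atoms make up the new ring?

A: C2, its oxygen-bearing neighbour, the ether oxygen, the methylene carbon and C4. In the product C8 is a methylene end with the open valence, outside that ring.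

B: How far apart are C4 and C2 in the transition structure, and what has become of C8-C4 there?

A: The optimised saddle point has a C4-C2 separation of 2.41 Å in the transition structure, beside a C8-C4 distance of 1.34 Å at the transition state.

B: And what are the lengths on the two sides?

A: The computation yields C8-C4 of length 1.32 Å at the reactant end and C8-C4 at 1.49 Å at the path's product end. The new bond stands as C4-C2 at 1.52 Å at the product end.

B: How high does the barrier lie, and what is the energy balance of the step?

A: For the energies: the zero is the starting minimum, in gas-phase electronic energy. Both geometries and energies were taken from a neural network potential, OrbMol v2. This closure needs a barrier that comes to 2.1 kcal/mol. The step comes with a -36.5 kcal/mol reaction energy from the first minimum to the last. The path was followed from one starting conformer. The potential approximates ωB97M-V in def2-TZVPD.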